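The question is which bonds change, and between which labelled atoms, in `Fc1ccccc1[C:4]([CH:9]=[C:3]=[O:10])=[O:2].[CH:7]#[CH:5]>>Fc1ccccc1-[c:4]1[cH:9][c:3](=[O:10])[cH:5][cH:7][o:2]1`. In `Fc1ccccc1[C:4]([CH:9]=[C:3]=[O:10])=[O:2]`, the ketone carbon C4 bears O2 and an ortho-fluorophenyl group, and its neighbour C9, which carries one hydrogen, links it to the ketene carbon C3, which bears O10. In `[CH:7]#[CH:5]`, the triple bond joins C7 and C5, each with one hydrogen. As drawn, from left to right, this step is a [4+2] cycloaddition of an alpha-oxoketene with an alkyne to a 4H-pyran-4-one. The ketone oxygen O2 and the ketene carbon C3 are the two ends of a chain of four atoms, and the alkyne supplies the two carbons that bridge those ends. Two bonds form: O2-C7 joins the ketone oxygen to one alkyne carbon, and C3-C5 joins the ketene carbon to the other. The product `Fc1ccccc1-[c:4]1[cH:9][c:3](=[O:10])[cH:5][cH:7][o:2]1` has a six-membered ring of O2, C4, C9, C3, C5 and C7. C4-C9 rises to a double bond. O2-C4 drops to a single bond, and C9-C3 drops to a single bond. C7-C5, a triple bond in the alkyne, is a double bond in the product. A solvent model enters by single points alone, on the geometries optimised in the gas phase; barriers are heights above the separated molecules; barriers are told in electronic energy, at B3LYP-D3(BJ)/def2-SVP. This step has a barrier of 15.5 kcal/mol in the gas phase and one of 16.9 kcal/mol in a conductor-like polarizable continuum model of toluene: the change of medium shifts the barrier by +1.4 kcal/mol. Looking at all 277 counted steps of this class, the barrier shifts by a median of +1.4 kcal/mol, in eight of ten steps by +0.8 kcal/mol to +1.8 kcal/mol; this step, itself counted, lies within that span. For a further step that belongs to this class, the barrier in the conductor-like model of toluene is estimated as the one in the gas phase plus 1.4 kcal/mol, plus or minus 0.6 kcal/mol, the farthest that the span runs from its median; such a margin leaves the continuum model's own error aside. Put to this step, the rule gives 15.5 kcal/mol plus 1.4 kcal/mol, or 16.9 kcal/mol: to the tenth the barrier computed in the conductor-like model of toluene; without the 1.4 kcal/mol of the rule the gap is 1.4 kcal/mol. This step's gas-phase barrier is better taken from ωB97M-V/def2-TZVP, which on the same geometries gives 23.3 kcal/mol.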